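Exam question: what does the step `CC[C@@:3]1(C(C)(C)C)[CH2:4][C:6](=O)[O:8]1>>CC[C:3](C(C)(C)C)=[O:8].O=[C:6]=[CH2:4]` do at its labelled atoms, and what margin belongs to a further step of its class?

Answer: C3 of the reactant `CC[C@@:3]1(C(C)(C)C)[CH2:4][C:6](=O)[O:8]1` bears an ethyl group and a tert-butyl group, C4 next to it is a methylene carbon, and C6 is the carbonyl carbon of the ester group. As drawn, from left to right, this step is a [2+2] cycloreversion of a beta-lactone to a ketene and a carbonyl compound. The reactant is one molecule with a four-membered ring. Within that ring, O8 links C3 to C6, and C4 links the same two carbons along the other side. The product side holds two separate molecules. One is the ketone `CC[C:3](C(C)(C)C)=[O:8]`, ethyl tert-butyl ketone, whose carbonyl carbon is C3 and whose carbonyl oxygen is O8. The other is ketene, `O=[C:6]=[CH2:4]`, with C6 as its central carbon and C4 as its methylene end. Two bonds of the ring break: C4-C3 and O8-C6. No new pair of atoms is joined on the product side. What is new lies in the two remaining ring bonds: C3-O8 rises to a double bond, and C4-C6 rises to a double bond. The stereocentre drawn at C3 in the reactant is gone in the ketone.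

The energies are electronic, in the gas phase; only the level of the energy changes: the geometries are those of B3LYP-D3(BJ)/def2-SVP; each reaction energy is taken between the separate, relaxed molecules of the two sides. This step's reaction energy is 25.6 kcal/mol at M06-2X/def2-TZVP and 27.3 kcal/mol at ωB97M-V/def2-TZVP: the reaction energy shifts by +1.7 kcal/mol. Over 167 counted steps of this class, the median shift is +1.6 kcal/mol and eight of ten fall between +1.0 kcal/mol and +2.1 kcal/mol; among those counted, this step lies inside that span. On a further step of the class, the estimate of the reaction energy at ωB97M-V/def2-TZVP is the value at M06-2X/def2-TZVP plus 1.6 kcal/mol, give or take 0.6 kcal/mol, as far as that span reaches from the median; it is the shift's spread that the margin measures: how near either level comes to the true value is another matter. This step by the rule: 25.6 kcal/mol plus 1.6 kcal/mol comes to 27.2 kcal/mol; at ωB97M-V/def2-TZVP the calculation gives 27.3 kcal/mol; 0.1 kcal/mol apart, inside the margin.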